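`CC[C@@]1(C=O)C[C@@H:1]2[C:6](=O)[O:2][C@H:9]1[CH:8]=[CH:4]2>>O=[C:6]=[O:2].CC[C@@]1(C=O)C[CH:1]=[CH:4][CH:8]=[CH:9]1`

`O=C[C@@]1(Br)C[C@H:1]2[C:6](=O)[O:2][C@@H:9]1[CH:8]=[CH:4]2>>O=[C:6]=[O:2].O=C[C@@]1(Br)C[CH:1]=[CH:4][CH:8]=[CH:9]1`

As drawn, from left to right, either reaction is a retro-Diels-Alder loss of carbon dioxide from the bicyclic adduct of a 2-pyrone and an alkene.

The single change between the two structures is one substituent: the ethyl member carries an ethyl group on a ring carbon where the bromo member carries a bromine atom. In each member that ring carbon also bears a formyl group, and it is bonded to C9 and to a methylene carbon. Each starting molecule is a bicyclic lactone with C1 and C9 as its bridgeheads. Three bridges of two atoms each join them: C6 and O2 of the lactone, C4 and C8 of the alkene, and the methylene carbon with the substituted carbon. In both reactions, two bonds break: C1-C6 and C9-O2. O2-C6 rises to a double bond as C6 and O2 leave in carbon dioxide. In the remaining ring, C1-C4 and C8-C9 rise to double bonds, and C4-C8 drops to a single bond. The changed group sits next to C9, an atom whose bond to O2 breaks, and its own carbon keeps all four bonds. The products are carbon dioxide and a six-membered ring with two double bonds, which still carries the formyl group and either the ethyl group or the bromine atom.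

Every barrier below is an electronic energy in the gas phase; for either member a barrier is the height above the reactant at its lowest located minimum; which barrier is the lower is said only for gaps over 1.0 kcal/mol; one set of geometries, from B3LYP-D3(BJ)/def2-SVP, serves both levels. The ethyl member's barrier stands at 31.9 kcal/mol and the bromo member's at 30.5 kcal/mol at B3LYP-D3(BJ)/def2-SVP: the bromo member has the lower barrier, by 1.4 kcal/mol. At B3LYP-D3(BJ)/def2-TZVP, the ethyl member has a barrier of 29.3 kcal/mol and the bromo member one of 28.1 kcal/mol; between the two lies a gap of 1.2 kcal/mol, the bromo member being the lower. The ethyl member's barrier moves by -2.6 kcal/mol from B3LYP-D3(BJ)/def2-SVP to B3LYP-D3(BJ)/def2-TZVP, the bromo member's by -2.4 kcal/mol; the gap between the two, counted as the bromo member's barrier less the ethyl member's, changes from -1.4 kcal/mol to -1.2 kcal/mol, by 0.2 kcal/mol. With 115 pairs of 117 reactions of this class counted, a single barrier moves by a median of 2.6 kcal/mol, the gap of a pair by a median of 0.2 kcal/mol, signs left aside; eight of ten gaps stay within 0.3 kcal/mol; of the 26 pairs with a called gap at B3LYP-D3(BJ)/def2-SVP the order is the same at B3LYP-D3(BJ)/def2-TZVP for 23, the other way round for none and too close to call for 3; this pair is one of those counted. When a further pair of the class is taken up, take the gap at B3LYP-D3(BJ)/def2-SVP as the estimate of the gap at B3LYP-D3(BJ)/def2-TZVP, usually to within 0.3 kcal/mol; a single barrier is another matter: its median move, 2.6 kcal/mol, is at least twice the gap's, 0.2 kcal/mol; these numbers leave aside how near either level comes to the truth. With 0.2 kcal/mol, the move of this pair's gap lies within the allowance of 0.3 kcal/mol; the bromo member has the lower barrier at B3LYP-D3(BJ)/def2-SVP and at B3LYP-D3(BJ)/def2-TZVP alike: the order holds.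

How often such an estimate holds was counted on some computed cases of the class; for further cases it may hold less often.

Outside that comparison, on the same geometries, the more reliable ωB97M-V/def2-TZVP gives barriers of 38.9 kcal/mol for the ethyl member and 38.5 kcal/mol for the bromo member.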